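Notes to self on the bromonitrile oxide plus N-allylmaleimide cycloaddition. Start at the reactant end, with every bond still as drawn. The dipole is `Br[C:1]#[N+:2][O-:6]`: bromine on C1, a triple bond from C1 to N2, and O6 carrying the formal negative charge next to the positive N2. The other partner is `C=CCN1C(=O)[CH:3]=[CH:5]C1=O`: a five-membered imide ring whose ring alkene is C3-C5, each of those carbons sitting next to a carbonyl group, and an allyl group on the ring nitrogen. The allyl alkene appears unchanged in the product, so it is a spectator here.

The product is `C=CCN1C(=O)[C@H:3]2[C:1](Br)=[N:2][O:6][C@H:5]2C1=O`. Reading it against the reactants: C1-C3 forms and O6-C5 forms, which closes a new five-membered ring fused onto the imide. C1-N2 drops to a double bond, and C3-C5 drops to a single bond. The reacting atoms C1, N2, O6, C5 and C3 make up a ring of five atoms at the transition state.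

Questions to carry along the path. Where do C1 and O6 stand relative to C3 and C5 at the start of the stretch in which the bonds change? Where on that stretch does the transition state lie? How high is the barrier? Does the path have one stage or several? And where does each new bond reach its halfway mark?

Conventions, so I do not mix things up later: bond orders are Wiberg bond orders in the IAO basis; and unless something else is named, an energy here is an electronic energy at B3LYP-D3(BJ)/def2-SVP in the gas phase, and a barrier is counted from the complex of the two partners.

Begin with the two gaps that have to close, at the near end of the stretch. In the calculation, 1% into the stretch of the path in which the bonds change, the electronic energy at B3LYP-D3(BJ)/def2-SVP in the gas phase stands at 4.8 kcal/mol above the complex of the two partners; C1-C3 is 2.59 Å long (bond order 0.06), O6-C5 is 2.60 Å long (0.06).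

Next thing to locate is the top of the profile. On that, the transition state comes at 30% of the stretch of the path in which the bonds change, and judged by how far the bond changes have come, the transition state is early. As for the shape of the profile, the path runs in one stage.

Now look at the same two distances past the top, near the middle of the stretch. There, 49% into the stretch of the path in which the bonds change, the electronic energy at B3LYP-D3(BJ)/def2-SVP in the gas phase stands at 5.0 kcal/mol above the complex of the two partners; C1-C3 is 1.99 Å long (bond order 0.54), O6-C5 is 2.18 Å long (0.39).

For the halfway marks of the two new bonds, the computed bond orders say that C1-C3 is half changed at 46% of the stretch of the path in which the bonds change, and that O6-C5 is half changed at 56% of that stretch.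

That leaves the height of the barrier. The path's own profile has a barrier in electronic energy above the complex of the two partners at B3LYP-D3(BJ)/def2-SVP in the gas phase that comes to 9.2 kcal/mol. Single points on the same geometries give a barrier in electronic energy above the complex of the two partners at ωB97M-V/def2-TZVP//B3LYP-D3(BJ)/def2-SVP in the gas phase that comes to 12.4 kcal/mol.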